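Start from the drawing: `C[C:3]#[N+:6][CH-:5][C:2](Br)=[C:8](C)[CH3:1]>>C/[CH:3]=[N:6]/[CH:5]=[C:2](/Br)[C:8](C)=[CH2:1]`. C3 is the nitrile carbon; it carries a methyl group and a triple bond to N6. N6 has the formal plus charge. Its other neighbour, C5, has the formal minus charge and one hydrogen. C5 is bonded to C2, which holds a bromine atom and a double bond to C8. C8 carries two methyl groups, and one of these is C1, with H1 among its three hydrogens. So the chain from C1 to C3 runs through C8, C2, C5 and N6.

As drawn, from left to right, this step is a [1,6] shift of hydrogen from a methyl group, cis to the dipole on the far carbon of the vinyl group, to the nitrile carbon of a C-vinyl nitrile ylide, giving a 2-azatriene.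

Now what has to happen. H1-C3 forms and H1-C1 breaks. In the product C1-C8 rises to a double bond, C2-C5 rises to a double bond, C8-C2 drops to a single bond and C3-N6 drops to a double bond. N6-C5 is drawn single at both ends. Open questions: how does the hydrogen stand between C1 and C3 at the saddle point? What do the bonds around it look like there? Where does the saddle point lie between the two ends, how high is it, and where does the step end?

The saddle point has a single imaginary frequency of 992i cm-1. For scale, the starting structure has H1-C1 measuring 1.11 Å at the reactant end of the path, and the final structure has H1-C3 measuring 1.11 Å at the product end of the path. Between them, the optimised transition state has 1.45 Å for H1-C3 and 1.29 Å for H1-C1 at the transition state. How is the motion shared out? H1-C3 makes up 54% of the stretching of the two forming and breaking bonds in the imaginary mode, and H1-C1 makes up 46% of the stretching of the two forming and breaking bonds in the imaginary mode.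

Now the bond orders. By bond order is meant the Wiberg bond order in the IAO basis, by charge the IAO charge, at B3LYP-D3(BJ)/def2-SVP. The transition state has a bond order of 0.37 for H1-C3 at the transition state and a bond order of 0.55 for H1-C1. H1-C3 has made 40% of its change in bond order, and H1-C1 has made 41% of its change in bond order. Is either one further along? H1-C1 and H1-C3 are about equally far along at the transition state. In the chain, the same structure has a bond order of 1.24 for C1-C8 at the transition state, a bond order of 1.31 for C2-C5 and a bond order of 1.49 for C8-C2. N6-C5 comes in with a bond order of 1.39 for N6-C5.

What charge does H1 carry across? The starting structure has a charge of 0.13 e on H1 at the reactant end of the path, and the transition state has a charge of 0.12 e on H1 at the transition state. At the receiving carbon, the starting structure has a charge of -0.03 e on C3 at the reactant end of the path, and the transition state has a charge of 0.04 e on C3 at the transition state.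

Where does this put the saddle point between the two ends? The saddle point is central, and the path has a single stage.

Now the height of the climb. The setting, unless another is named: electronic energy, ωB97M-V/def2-TZVP//B3LYP-D3(BJ)/def2-SVP, the gas phase, with a barrier measured from the minimum at the reactant end of the path. The calculation gives a barrier of 13.5 kcal/mol at ωB97M-V/def2-TZVP//B3LYP-D3(BJ)/def2-SVP in the gas phase, in electronic energy, above the minimum at the reactant end of the path. How much does that height depend on the functional? On the geometries optimised at B3LYP-D3(BJ)/def2-SVP, the saddle point's and those of the minima on both sides, the barrier in electronic energy above the minimum at the reactant end of the path in the gas phase comes to 10.1 kcal/mol at B3LYP-D3(BJ)/def2-SVP, 11.3 kcal/mol at B3LYP/6-31G(d), 8.7 kcal/mol at PBE0-D3(BJ)/def2-SVP, 11.4 kcal/mol at ωB97X-D/def2-SVP and 13.5 kcal/mol at ωB97M-V/def2-TZVP. Where does the step end? The path closes with a -24.0 kcal/mol reaction energy at ωB97M-V/def2-TZVP//B3LYP-D3(BJ)/def2-SVP in the gas phase, in electronic energy, between the minima at the two ends of the path.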